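`CC1N[C:8](C)(N)[C:4]1=O.[H][H]`

The bonds of this reaction change within a ring of four atoms: C8, C4, Ha and Hb. C8 and C4 are neighbours in the four-membered ring of `CC1N[C:8](C)(N)[C:4]1=O`. C4 is the carbonyl carbon. C8 carries a methyl group, an amino group and the ring nitrogen. Hb and Ha are the two atoms of the hydrogen molecule `[H][H]`. In the product `CC(N[CH:8](C)N)[CH:4]=O` the small ring is open, C8 bears Hb, and C4 bears Ha as an aldehyde hydrogen. The whole change is written `CC1N[C:8](C)(N)[C:4]1=O.[H][H]>>CC(N[CH:8](C)N)[CH:4]=O`.

From the drawn structures the bookkeeping is plain. C8-C4 breaks and Hb-Ha breaks. C8-Hb forms and C4-Ha forms. Two bonds break and two bonds form, and nothing else in the skeleton is redrawn.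

What the drawings leave open is put here as questions. Where on the path does the transition state lie? Do the four bonds change in one stage or in several? At the saddle point, which bonds have come further? And how high is the barrier?

Two conventions are needed for what comes next. On the bonds, bond orders are Wiberg bond orders in the IAO basis and charges are IAO charges. On the energies, barriers are counted from the complex of the two partners; unless something else is named they are given in electronic energy, in the gas phase, at B3LYP-D3(BJ)/def2-SVP.

The path is taken from the reactant end. The things to look at in the molecule are the two carbon-hydrogen distances, the length of the hydrogen molecule, and the ring bond between C8 and C4. In the calculation, 24% into the stretch of the path in which the bonds change, the electronic energy at B3LYP-D3(BJ)/def2-SVP in the gas phase stands at 40.8 kcal/mol above the complex of the two partners; C8-Hb is 2.02 Å long (bond order 0.01), C4-Ha is 1.89 Å long (0.08), Hb-Ha is 0.79 Å long (0.78), C8-C4 is 1.91 Å long (0.63).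

The next matter is the position of the saddle point. On that count, the transition state lies at 43% of the stretch of the path in which the bonds change. By a second criterion, judged by how far the bond changes have come, the transition state is central.

How do the breaking bonds stand against the forming ones there? For the hydrogen molecule, Hb-Ha is further along than C8-Hb at the transition state, and Hb-Ha is further along than C4-Ha at the transition state. For the ring bond, at the transition state, C8-C4 is further along than C8-Hb, and C8-C4 is further along than C4-Ha at the transition state. These four comparisons are what the calculation settles on this matter.

On the question of stages, along the path the bonds change in one stage.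

Beyond the saddle point the attention goes to the same four contacts. What is left between Hb and Ha, and between C8 and C4? What are the bond orders of the two carbon-hydrogen bonds? On the product side, 74% into the stretch of the path in which the bonds change, the electronic energy at B3LYP-D3(BJ)/def2-SVP in the gas phase stands at 14.5 kcal/mol above the complex of the two partners; C8-Hb is 1.11 Å long (bond order 0.68), C4-Ha is 1.13 Å long (0.86), Hb-Ha is 1.61 Å long (0.00), C8-C4 is 2.16 Å long (0.10).

There remains the height of the saddle point itself. The path traced above has a barrier of 60.4 kcal/mol in electronic energy above the complex of the two partners at B3LYP-D3(BJ)/def2-SVP in the gas phase. A single-point evaluation on the same geometries yields a barrier of 65.0 kcal/mol in electronic energy above the complex of the two partners at ωB97M-V/def2-TZVP//B3LYP-D3(BJ)/def2-SVP in the gas phase.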